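How far along its path does the saddle point of this step lie, how does that go with the reaction energy, and where does this step stand among its class?

In `C[CH:3]=[C:9]=O.CCC(C)=[C:2]=[O:5]>>CC/C(C)=[C:2]1/[C@@H:3](C)[C:9](=O)[O:5]1` the reacting carbon C3 of methylketene carries one methyl group and one hydrogen and is doubly bonded to C9, the central ketene carbon, whose other double bond goes to an unlabelled oxygen. The second molecule, ethylmethylketene, reacts at its central carbon C2 and at its oxygen O5. C2 is doubly bonded to O5 and, on its other side, to an unlabelled carbon that bears a methyl group and an ethyl group. These two groups stand next to C2 and not on it, whereas the methyl group of methylketene stands directly on the reacting atom C3.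

As drawn, from left to right, this step is a [2+2] cycloaddition of two ketenes to a 4-alkylidene beta-lactone (the diketene type).

Four atoms take part in the change of bonds: C3 and C9 from methylketene, C2 and O5 from ethylmethylketene. Two bonds form. C3-C2 is the new carbon-carbon bond, and it joins the methyl-bearing carbon of methylketene to the central carbon of ethylmethylketene. C9-O5 is the new carbon-oxygen bond, and it joins the central carbon of methylketene to the oxygen of ethylmethylketene. C3-C9 drops to a single bond, and C2-O5 drops to a single bond.

The product can now be read atom by atom. C2 is bonded to C3 and O5 and keeps its double bond to the carbon with the methyl and ethyl groups, and this double bond stands outside the ring as the alkylidene group. C3 has four different neighbours, namely its methyl group, its hydrogen, C2 and C9, and it is a stereocentre as drawn. C9 is bonded to C3 and O5 and keeps the double bond to its oxygen as the lactone carbonyl group. O5 is the ring oxygen, linking C2 and C9. The lactone ring of the product has four members.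

At B3LYP-D3(BJ)/def2-SVP in the gas phase: electronic energies, counted from the complex of the two partners; a bond's progress is the share made of its change in Wiberg bond order between the path's two ends. 22.8 kcal/mol is the barrier, -28.1 kcal/mol the reaction energy. At the saddle point C3-C2 measures 1.60 Å (bond order 0.77) and C9-O5 measures 2.44 Å (bond order 0.15). At the saddle point the two forming bonds have come 47% of their way on the mean; its class, 251 steps computed alike, has a median of 33%, with eight of ten from 26% to 44%: this step lies over the upper end of that span. Cut in two at their median reaction energy, -30.8 kcal/mol, these steps part so: the more downhill half has its saddle points at a median of 28%, the other half at 39%: in this class the bonds have come less far at the saddle points of the more downhill steps; this step is of the less downhill half. Its class beside two others computed alike, in the order of their median reaction energies; each gives that median and the median of how far the bonds have come at the saddle points: a diimide reduction of an alkene, 222 steps: -71.4 kcal/mol, 21%; this step's class, 251 steps: -30.8 kcal/mol, 33%; a loss of carbon monoxide from a pyrrole-2,3-dione to an imidoylketene, 49 steps: +39.7 kcal/mol, 75%. Over the steps of this step's class the bond in C3-C2's place is the further along at the saddle point in 97 of every 100, the one in C9-O5's place in 0; in 3 the two are level or no call can be made; in this step C3-C2 is the further along. A next step of this step's class has 11 points to allow for around the class's median: eight of ten or more of its steps keep within that; less far the more downhill that next step is. At the more reliable ωB97M-V/def2-TZVP the median reaction energy for the loss of carbon monoxide from a pyrrole-2,3-dione to an imidoylketene would be about +31 kcal/mol in place of +39.7 kcal/mol.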